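`CC(=O)C[C@:5]1([N:2](C)C)[N:8]=[N:7]1`

Here is the reaction as drawn; put your eye on C5 and see what it carries: `CC(=O)C[C@:5]1([N:2](C)C)[N:8]=[N:7]1>>CC(=O)C[C:5][N:2](C)C.[N:8]#[N:7]`. Two groups sit on that carbon beyond the ring. One is a dimethylamino group, bonded through N2. The other is a methylene carbon, and next to that stands a ketone carbonyl with its methyl group. As drawn, from left to right, this step is a loss of dinitrogen from a diazirine to a carbene.

What is the reactant, then? It holds a ring of three atoms: C5, N7 and N8. C5 bears no hydrogen; its four bonds run to N7, N8, N2 and the methylene carbon. N7 and N8 are joined to each other by a double bond, and each has one further bond, the one to C5.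

Which bonds have to break? Two of them: C5-N8 and C5-N7, the two ring bonds at the carbon. And the bond between the two nitrogens? N8-N7 is drawn double in the ring and triple on the right of the arrow. The C5-N2 bond is drawn single on both sides. The methyl groups on N2, the methylene carbon and the ketone carry no reacting label, and their bonds stand as drawn on both sides.

What do you have on the right, then? The ring is gone. C5 now bears two groups, N2 and the methylene carbon, and N7 and N8 form a separate molecule, bonded to each other alone.

Electronic energies in the gas phase, barriers from the reactant at its lowest located minimum; both levels on geometries from B3LYP-D3(BJ)/def2-SVP. At B3LYP-D3(BJ)/def2-SVP this step's barrier is 16.5 kcal/mol, at B3LYP-D3(BJ)/def2-TZVP 13.3 kcal/mol: a move by -3.2 kcal/mol. The class's own record, 56 steps computed alike: a median move of -4.4 kcal/mol, eight of ten from -5.3 kcal/mol to -3.3 kcal/mol: this step lies over the upper end of that span. For a next step of this class computed alike: add the class's median to the barrier at B3LYP-D3(BJ)/def2-SVP and allow for 1.1 kcal/mol: in eight of ten or more of these steps the sum lay that near the barrier at B3LYP-D3(BJ)/def2-TZVP. For this step the sum is 12.1 kcal/mol and the barrier at B3LYP-D3(BJ)/def2-TZVP 13.3 kcal/mol: 1.2 kcal/mol apart, outside the allowance; taken as it is, the barrier at B3LYP-D3(BJ)/def2-SVP misses that at B3LYP-D3(BJ)/def2-TZVP by 3.2 kcal/mol; this step is one of the 56 steps counted.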